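Look at the drawing before anything else: `COC(OC)C(=O)[N:9]1[CH:8]=[CH:5][CH2:4]1>>COC(OC)C(=O)/[N:9]=[CH:8]/[CH:5]=[CH2:4]`. On the left, N9 carries an acyl group, and the carbon next to that carbonyl holds two methoxy groups. N9 also sits in a four-membered ring with C8, C5 and C4. C8 and C5 share the ring's double bond, C8 is bonded to N9, and C4 is a methylene that closes the ring back onto N9. On the right the ring is gone: the chain runs from N9 through C8 and C5 to a methylene end at C4, and the acyl group is still on N9. Reading across, N9-C4 breaks. N9-C8 rises to a double bond. C5-C4 rises to a double bond. C8-C5 drops to a single bond.

The step drawn here, read from left to right, is a ring opening of N-acyl-2-azetines to N-acyl-1-azadienes.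

Anyone planning around this step wants one number, and that raises some plain questions. How high is the barrier? Which figure does a chemist mean when quoting it? How far apart do the figures sit when the kind of energy or the method changes? And where does the step end up compared with the starting ring?

We need a yardstick before any figure: unless something else is named, an energy here is an electronic energy at ωB97M-V/def2-TZVP on geometries from B3LYP-D3(BJ)/def2-SVP in the gas phase and a barrier is counted from the reactant at its lowest located minimum. Taken that way, the ring opening has a barrier that comes to 37.3 kcal/mol in electronic energy above the reactant at its lowest located minimum at ωB97M-V/def2-TZVP//B3LYP-D3(BJ)/def2-SVP in the gas phase.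

That figure is the bare electronic one. Zero-point energy is the vibrational energy that a molecule keeps even in its lowest state. With that term in, the step has a barrier that comes to 35.4 kcal/mol in electronic energy with zero-point energy above the reactant at its lowest located minimum at ωB97M-V/def2-TZVP//B3LYP-D3(BJ)/def2-SVP in the gas phase. The same comparison can be made on the method behind the geometries: at B3LYP-D3(BJ)/def2-SVP in the gas phase, electronic energy with zero-point energy in place of electronic energy lowers the barrier, counted from the reactant at its lowest located minimum, by 1.9 kcal/mol.

Going on to enthalpy, the step has a barrier that comes to 35.4 kcal/mol in enthalpy above the reactant at its lowest located minimum at ωB97M-V/def2-TZVP//B3LYP-D3(BJ)/def2-SVP in the gas phase. Free energy comes next, with a barrier that comes to 35.7 kcal/mol in free energy (harmonic, 1 atm) above the reactant at its lowest located minimum at ωB97M-V/def2-TZVP//B3LYP-D3(BJ)/def2-SVP in the gas phase. A separate treatment of the low modes gives a barrier that comes to 35.6 kcal/mol in free energy (low modes after Grimme, 1 atm) above the reactant at its lowest located minimum at ωB97M-V/def2-TZVP//B3LYP-D3(BJ)/def2-SVP in the gas phase. Changing the standard state gives a barrier that comes to 35.7 kcal/mol in free energy (harmonic, 1 M) above the reactant at its lowest located minimum at ωB97M-V/def2-TZVP//B3LYP-D3(BJ)/def2-SVP in the gas phase. With the low modes treated the same way, the step has a barrier that comes to 35.6 kcal/mol in free energy (low modes after Grimme, 1 M) above the reactant at its lowest located minimum at ωB97M-V/def2-TZVP//B3LYP-D3(BJ)/def2-SVP in the gas phase.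

Now keep the structures and swap the method. With the saddle point and the minima on both sides kept as optimised at B3LYP-D3(BJ)/def2-SVP, the barrier in electronic energy above the reactant at its lowest located minimum in the gas phase comes to 35.9 kcal/mol at B3LYP-D3(BJ)/def2-SVP, 34.2 kcal/mol at B3LYP/6-31G(d), 39.2 kcal/mol at M06-2X/def2-TZVP and 37.3 kcal/mol at ωB97M-V/def2-TZVP. Two of these figures can also be set against the method behind the geometries. With B3LYP-D3(BJ)/def2-SVP as the reference, B3LYP/6-31G(d)//B3LYP-D3(BJ)/def2-SVP gives a barrier, counted from the reactant at its lowest located minimum, that is 1.7 kcal/mol lower, in electronic energy in the gas phase. With B3LYP-D3(BJ)/def2-SVP as the reference, M06-2X/def2-TZVP//B3LYP-D3(BJ)/def2-SVP gives a barrier, counted from the reactant at its lowest located minimum, that is 3.3 kcal/mol higher, in electronic energy in the gas phase.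

That leaves where the step leads, the open chain against the ring. The step has a -7.4 kcal/mol reaction energy in electronic energy between the minima at the two ends of the path at B3LYP-D3(BJ)/def2-SVP in the gas phase. The path shows a -6.6 kcal/mol reaction energy in electronic energy between the minima at the two ends of the path at ωB97M-V/def2-TZVP//B3LYP-D3(BJ)/def2-SVP in the gas phase.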